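`CC[CH:2]=[N+:4]=[N-:1].C[C:8]#[CH:6]>>CC[C@@H:2]1[N:4]=[N:1][CH:6]=[C:8]1C`

`c1ccc([CH:2]=[N+:4]=[N-:1])cc1.C[C:8]#[CH:6]>>C[C:8]1=[CH:6][N:1]=[N:4][C@@H:2]1c1ccccc1`

One class holds both reactions shown: taken from left to right as drawn, either one is a 1,3-dipolar cycloaddition of a diazo compound to an alkyne.

The single change between the two structures is the group on C2: the ethyl member carries an ethyl group at that carbon, the phenyl member a phenyl group. On the left-hand side of each reaction stand two molecules. One is a diazo compound with the chain C2, N4, N1 and formal charges on N4 and N1. The other is propyne, whose triple bond joins C6, bearing a hydrogen, to C8, bearing the methyl group. On the right-hand side stands one molecule, a five-membered ring of C2, N4, N1, C6 and C8, with the formal charges gone. For both members the right-hand side has two bonds that the left-hand side lacks: C2-C8 forms and N1-C6 forms. C2-N4 drops to a single bond, and the triple bond C8-C6 drops to a double bond. On the right-hand side C2 is a ring carbon bonded to N4, C8, a hydrogen and the changed group. That group sits directly on C2 on both sides, on an atom whose bonds change.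

For both members the reaction energy is taken between the separate, relaxed molecules of the two sides, right-hand side less left-hand side; reaction energies are ranked with their signs, the more negative being the lower, and not ranked at 1.0 kcal/mol or less apart; the reaction energies compared are electronic ones, for the gas phase; structures are not part of the comparison: reactants and products are those optimised at B3LYP-D3(BJ)/def2-SVP for both levels.

At M06-2X/def2-TZVP, -53.5 kcal/mol is computed as the reaction energy of the ethyl member, -46.5 kcal/mol as that of the phenyl member: a difference of 7.0 kcal/mol, and the ethyl member lies lower.

The ethyl member's reaction energy at ωB97M-V/def2-TZVP amounts to -58.1 kcal/mol, the phenyl member's to -52.3 kcal/mol, so that the ethyl member lies 5.8 kcal/mol lower.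

The phenyl member's reaction energy less the ethyl member's equals the energy of an exchange on paper, in which the phenyl member's reaction runs forwards and the ethyl member's backwards.

As the level changes, the ethyl member's reaction energy shifts by -4.6 kcal/mol, the phenyl member's by -5.8 kcal/mol: the difference goes from +7.0 kcal/mol to +5.8 kcal/mol, a change of 1.2 kcal/mol.

The count for this class covers 566 pairs built from 491 reactions: the median sizes are 5.2 kcal/mol for the shift of a reaction energy and 0.4 kcal/mol for the change of a difference; in eight pairs out of ten the change stays at 0.7 kcal/mol or less; for the 446 pairs that can be ranked at M06-2X/def2-TZVP, the ranking at ωB97M-V/def2-TZVP is the same in 436, reversed in none and too close to call in 10; this pair is one of the pairs counted for the class.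

For a pair of the class that was not counted, the difference at M06-2X/def2-TZVP serves as the estimate at ωB97M-V/def2-TZVP, to within 0.7 kcal/mol eight times out of ten; the lower member stays the lower in 436 of 446 pairs that can be ranked; single reaction energies are shifted at least twice as much, 5.2 kcal/mol against 0.4 kcal/mol in the median; whether either level is right in itself, these counts do not say.

Carried over unchanged, this pair's difference would be off by 1.2 kcal/mol, outside the 0.7 kcal/mol allowed; the ethyl member stays the lower member, at M06-2X/def2-TZVP and at ωB97M-V/def2-TZVP.

How often such an estimate holds was counted on some computed cases of the class; for further cases it may hold less often.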